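Which bonds have to be made and broken in `N[C:8](N)([C:6](=O)O)[CH2:5][NH2:4]>>N[C:8](N)=[CH2:5].O=[C:6](O)[NH2:4]`, and how far does the barrier of this step depend on the kind of calculation behind it?

This step is classed by the bonds that change in it: a carbon-nitrogen bond forms, a carbon-carbon bond breaks, a carbon-nitrogen bond breaks and a carbon-carbon single bond becomes a double bond; the other members are steps that start from one molecule, taken from two public data sets and computed anew, that share this pattern. The class takes in which changing bonds share an atom and leaves out all else in a structure; in size the members go up to 10 non-hydrogen atoms.

The bond to be made is C6-N4; the bonds to be broken are C8-C6 and C5-N4. Take the reactant atom by atom. It is an amino acid built on a chain of three carbons. C6 is the carbon of the carboxylic acid group, with its carbonyl oxygen and its hydroxyl group. C8, the middle carbon, carries two amino groups and no hydrogen, and it is bonded to C6 and C5. C5 is a methylene carbon, and it carries N4, the nitrogen of a primary amino group. In the reactant N4 and C6 stand apart, joined through C5 and C8. At the saddle point the reacting atoms form a ring of four atoms: C6, C8, C5 and N4. Two molecules come out of the one. C8-C5 rises to a double bond. One product is an ethene, with C8 bearing both amino groups and C5 a methylene end. C6-N4 is the new bond of the second product, carbamic acid, where C6 bears N4, the carbonyl oxygen and the hydroxyl group.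

Gas phase, electronic energies, barriers from the minimum at the reactant end of the path; the geometries come from B3LYP-D3(BJ)/def2-SVP. This step's barrier is 65.4 kcal/mol at B3LYP/def2-SVP and 65.1 kcal/mol at B3LYP-D3(BJ)/def2-SVP: it moves by -0.3 kcal/mol. The 419 steps of its class computed alike show -0.5 kcal/mol in the median for that change, eight of ten between -1.5 kcal/mol and +0.1 kcal/mol: this step lies inside that span. In the median the class hardly moves, by -0.5 kcal/mol: what matters is the allowance; the barrier at B3LYP-D3(BJ)/def2-SVP of a next step computed alike is estimated by its barrier at B3LYP/def2-SVP with the class's median added, give or take 1.0 kcal/mol: it held in eight of ten or more of these steps. If nothing is added, this step's barrier at B3LYP/def2-SVP is 0.3 kcal/mol off the one at B3LYP-D3(BJ)/def2-SVP; once the median is added the distance is 0.2 kcal/mol (the sum: 64.9 kcal/mol): within the allowance. This step is itself among the 419 steps counted.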